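`C1CC([C:6]([CH:7]=[C:9]=[O:3])=[O:4])C1.[CH2:2]=[O:5]`

I start with the drawing. C6 is a ketone carbon: it bears O4 and a cyclobutane ring, and it is bound to C7. C7 carries one hydrogen and is doubly bound to C9. C9 is doubly bound to O3, which completes the ketene group. The partner is formaldehyde, with C2 doubly bound to O5. Here is the step: `C1CC([C:6]([CH:7]=[C:9]=[O:3])=[O:4])C1.[CH2:2]=[O:5]>>C1CC([C:6]2=[CH:7][C:9](=[O:3])[O:5][CH2:2][O:4]2)C1`.

The step drawn here, read from left to right, is a [4+2] cycloaddition of an alpha-oxoketene with a carbonyl compound to a 1,3-dioxin-4-one.

I list the bonds. O4-C2 forms. C9-O5 forms. C6-C7 rises to a double bond. O4-C6 drops to a single bond. C7-C9 drops to a single bond. C2-O5 drops to a single bond.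

Now the open questions. How high is the barrier of this step? Which kind of energy do I quote? From which starting point do I count?

I settle the convention: barriers are counted from the separated molecules; unless something else is named they are given in electronic energy, in the gas phase, at ωB97M-V/def2-TZVP//B3LYP-D3(BJ)/def2-SVP. I begin with the electronic energy, where the calculation finds a barrier in electronic energy above the separated molecules at ωB97M-V/def2-TZVP//B3LYP-D3(BJ)/def2-SVP in the gas phase that comes to 2.3 kcal/mol. One kind on, I write down a barrier in electronic energy with zero-point energy above the separated molecules at ωB97M-V/def2-TZVP//B3LYP-D3(BJ)/def2-SVP in the gas phase that comes to 4.7 kcal/mol.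

The enthalpy of activation is the enthalpy of the saddle point minus the enthalpy of the starting molecules, each with its vibrational and thermal terms included. For this step I have a barrier in enthalpy above the separated molecules at ωB97M-V/def2-TZVP//B3LYP-D3(BJ)/def2-SVP in the gas phase that comes to 3.7 kcal/mol.

Free energy comes now, and I note a barrier in free energy (harmonic, 1 atm) above the separated molecules at ωB97M-V/def2-TZVP//B3LYP-D3(BJ)/def2-SVP in the gas phase that comes to 15.6 kcal/mol. Then I turn to the low modes and note a barrier in free energy (low modes after Grimme, 1 atm) above the separated molecules at ωB97M-V/def2-TZVP//B3LYP-D3(BJ)/def2-SVP in the gas phase that comes to 16.1 kcal/mol. The standard state is the last choice of this kind. With harmonic modes I get a barrier in free energy (harmonic, 1 M) above the separated molecules at ωB97M-V/def2-TZVP//B3LYP-D3(BJ)/def2-SVP in the gas phase that comes to 13.7 kcal/mol. With the Grimme treatment I get a barrier in free energy (low modes after Grimme, 1 M) above the separated molecules at ωB97M-V/def2-TZVP//B3LYP-D3(BJ)/def2-SVP in the gas phase that comes to 14.2 kcal/mol.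

Now I move the zero. The two partners also form a complex, and that minimum is a starting point of its own. How high is the saddle point from there? I read a barrier in electronic energy above the complex of the two partners at ωB97M-V/def2-TZVP//B3LYP-D3(BJ)/def2-SVP in the gas phase that comes to 7.9 kcal/mol. For the low-mode treatment I read a barrier in free energy (low modes after Grimme, 1 atm) above the complex of the two partners at ωB97M-V/def2-TZVP//B3LYP-D3(BJ)/def2-SVP in the gas phase that comes to 10.3 kcal/mol.

How far apart do the two zeros lie? I check that on the geometry level. Counted from the complex of the two partners the barrier in electronic energy at B3LYP-D3(BJ)/def2-SVP in the gas phase is 7.7 kcal/mol higher than counted from the separated molecules. Keep basis-set superposition in mind: with a double-zeta basis, partners that sit close use each other's basis functions, so the complex and the saddle point both come out a few kcal/mol too low relative to the separated molecules.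

Where does the step lead? The path has a reaction energy of -29.3 kcal/mol in electronic energy between the minima at the two ends of the path at B3LYP-D3(BJ)/def2-SVP in the gas phase. The step has a reaction energy of -30.2 kcal/mol in electronic energy between the minima at the two ends of the path at ωB97M-V/def2-TZVP//B3LYP-D3(BJ)/def2-SVP in the gas phase.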